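`CC(=O)[C:9]#[N+:5][O-:6].c1ccc([C:3]#[CH:8])nc1`

You are after the bonds to be made and broken, and C9-C8 and O6-C3 are the two to make in this reaction: `CC(=O)[C:9]#[N+:5][O-:6].c1ccc([C:3]#[CH:8])nc1>>CC(=O)[c:9]1[n:5][o:6][c:3](-c2ccccn2)[cH:8]1`. The step drawn here, read from left to right, is a 1,3-dipolar cycloaddition of a nitrile oxide to an alkyne.

What are the molecules on the left? The first is a nitrile oxide: a chain of C9, N5 and O6, with a triple bond between C9 and N5, a formal plus charge on N5 and a formal minus charge on O6. C9 carries an acetyl group. The second is a terminal alkyne: C3 and C8 share a triple bond, C8 carries a hydrogen, and C3 carries a pyridine ring, attached through the ring carbon next to the ring nitrogen. And on the right? There is one molecule, an isoxazole, whose ring of five atoms runs C9, N5, O6, C3, C8 and back to C9. Which bonds are new? C9-C8 joins the nitrile oxide carbon to the alkyne carbon with the hydrogen, and O6-C3 joins the oxygen to the alkyne carbon with the pyridine ring. Which bonds are gone? None is drawn as broken. C9-N5, triple on the left, is a double bond when you write the ring with localised bonds, and C8-C3 is a double bond in the same way. The formal charges on N5 and O6 are absent on the right.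

The class is one in which two molecules become one; the two reaction energies told here are taken between the separate, relaxed molecules of the two sides, as the product side's energy less the reactant side's; geometries, harmonic frequencies and energies are all computed at B3LYP-D3(BJ)/def2-SVP in the gas phase; each species counts as an ideal gas at 1 atm, 298.15 K. In electronic energy the reaction energy is -88.6 kcal/mol, in free energy -69.8 kcal/mol: this step's correction comes to +18.8 kcal/mol. +15.4 kcal/mol is the entropy term by itself: two freely moving molecules have become one, which trades translation and rotation for vibration; the rest of the correction, +3.4 kcal/mol, is zero-point energy and thermal enthalpy. Class aside, over 22,021 computed steps in which two molecules become one, none larger than 28 non-hydrogen atoms, the correction has a median of +18.1 kcal/mol, and four in five lie between +16.1 kcal/mol and +19.7 kcal/mol; for a similar step of a class not counted here: add 18.1 kcal/mol to its electronic reaction energy; margin 2.0 kcal/mol. That margin comes from the classes counted, most of them cycloadditions, and does not hold for every class: many steps that join two molecules add only about 15 kcal/mol. The 231 steps counted for this class have their median correction at +18.6 kcal/mol, and four in five of the corrections lie between +17.1 kcal/mol and +20.4 kcal/mol; this step's own correction lies inside that range. The class's rule gives a further step's reaction energy in free energy as its electronic reaction energy plus 18.6 kcal/mol, give or take 1.8 kcal/mol (how far that range reaches from its median); the margins told here describe the correction's spread, not the reaction energy's accuracy. Here the rule by the count of molecules yields -70.5 kcal/mol and the calculation -69.8 kcal/mol: a gap of 0.7 kcal/mol, inside that rule's margin of 2.0 kcal/mol. With the class's median instead, -88.6 kcal/mol plus 18.6 kcal/mol makes -70.0 kcal/mol, 0.2 kcal/mol away from the computed -69.8 kcal/mol, inside the class's margin of 1.8 kcal/mol; the nearer estimate is the class's.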